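What barrier does the step `[H]/[N:7]=[CH:6]\C.C[CH:1](C)[CH2:8][OH:2]>>C[CH:6]([NH2:7])[CH:1](C)C.[O:2]=[CH2:8]` have in two kinds of calculation, and where does it stand among the steps of its class?

At the reacting carbon C6 of the imine `[H]/[N:7]=[CH:6]\C` sit a methyl group and a hydrogen, and the doubly bonded nitrogen N7 bears one hydrogen. The alcohol `C[CH:1](C)[CH2:8][OH:2]` is a primary alcohol: its oxygen O2 carries the hydrogen H2 and stands on the methylene carbon C8, and C8 is joined to C1, a carbon that bears two methyl groups and a hydrogen. The imine and the alcohol meet in this one step. Its class: steps of two public data sets, computed anew, in which bonds between the same elements form, break and change their order in the same pattern.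

The alcohol gives up two of its bonds: C1-C8 breaks, which parts the isopropyl fragment from the carbon that bears oxygen, and O2-H2 breaks, which frees the hydroxyl hydrogen. The imine takes up both fragments: C1-C6 forms between the isopropyl carbon and the imine carbon, and H2-N7 forms at the nitrogen. In the same step C6-N7 drops to a single bond and C8-O2 rises to a double bond. Four atoms of the alcohol, C1, C8, O2 and H2, and two of the imine, C6 and N7, are the reacting atoms, and at the saddle point they form a ring of six atoms. The products are the amine `C[CH:1](C)[CH:6](C)[NH2:7]`, in which C6 now bears the isopropyl group and N7 two hydrogens, and formaldehyde `[CH2:8]=[O:2]`, in which C8 keeps its two hydrogens.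

The geometries come from B3LYP-D3(BJ)/def2-SVP; the barriers, electronic energies in the gas phase, count from the separated molecules. This step's barrier is 72.8 kcal/mol at M06-2X/def2-TZVP and 73.6 kcal/mol at ωB97M-V/def2-TZVP: it moves by +0.8 kcal/mol. In its class, 130 steps computed alike, the same change comes to +0.6 kcal/mol in the median and to between -0.6 kcal/mol and +1.4 kcal/mol in eight of ten: this step lies inside that span. For a next step of this class computed alike: add the class's median to the barrier at M06-2X/def2-TZVP and allow for 1.2 kcal/mol: in eight of ten or more of these steps the sum lay that near the barrier at ωB97M-V/def2-TZVP. For this step too the sum came within the allowance: 73.4 kcal/mol, 0.2 kcal/mol from its barrier at ωB97M-V/def2-TZVP; with nothing added the two barriers lie 0.8 kcal/mol apart; this step is one of the 130 steps counted.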